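Read as drawn, `[BH3-:9][NH3+:7].c1ccc(/[CH:8]=[N:1]/c2ccco2)cc1>>[BH2:9][NH2:7].c1ccc([CH2:8][NH:1]c2ccco2)cc1` puts a phenyl ring on C8 and a furan ring on N1, at the two ends of the imine double bond, and three hydrogens each on B9 and N7 of the amine borane. The step drawn here, read from left to right, is a transfer of two hydrogens from an amine borane to an imine.

What is each molecule? The amine borane `[BH3-:9][NH3+:7]` is one boron and one nitrogen joined by a single bond, with a formal negative charge on B9 and a formal positive charge on N7, and no net charge on the molecule. The imine `[CH:8](=[N:1]\c1ccco1)/c1ccccc1` is neutral as well. C8 bears one hydrogen besides the phenyl ring. N1 bears no hydrogen, and its furan ring is joined through the carbon next to the ring oxygen. That ring has five atoms, and the phenyl ring has six.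

Which atoms pass between the molecules? H7 sits on N7 and H9 sits on B9, and these two hydrogens are the atoms that cross. H7 passes from N7 to N1, so H7-N7 breaks and H7-N1 forms. H9 passes from B9 to C8, so B9-H9 breaks and H9-C8 forms. C8-N1 drops to a single bond. No bond forms between a heavy atom of one molecule and a heavy atom of the other.

What is new in the products? In the amine `c1ccc([CH2:8][NH:1]c2ccco2)cc1`, C8 bears the new hydrogen (the former H9) and N1 bears the new hydrogen (the former H7). In `[BH2:9][NH2:7]`, B9 and N7 keep two hydrogens each, and neither atom carries a formal charge as drawn.

On geometries from B3LYP-D3(BJ)/def2-SVP throughout: electronic energies in the gas phase, with barriers from the separated molecules. This step's barrier is 7.8 kcal/mol at B3LYP-D3(BJ)/def2-SVP and 11.9 kcal/mol at B3LYP-D3(BJ)/def2-TZVP: it moves by +4.1 kcal/mol. The 44 steps of its class computed alike show +4.4 kcal/mol in the median for that change, eight of ten between +4.1 kcal/mol and +5.1 kcal/mol: this step lies at the lower edge of that span. A next step of this class computed alike: its barrier at B3LYP-D3(BJ)/def2-SVP plus the class's median, give or take 0.7 kcal/mol, is what to expect at B3LYP-D3(BJ)/def2-TZVP: it held in eight of ten or more of these steps. Held against this step: the sum, 12.2 kcal/mol, lies 0.3 kcal/mol from the barrier at B3LYP-D3(BJ)/def2-TZVP, 11.9 kcal/mol: inside the allowance.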